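Look at the reactant `C[C:5]1(C)N[CH:1](O)[CH2:4][NH:9][CH2:6]1` and ask what sits where. It is a saturated ring of six atoms. C5 carries two methyl groups and is bonded to C6 and to a ring nitrogen. That same nitrogen is bonded to C1, which bears a hydroxyl group and is bonded to C4. N9 stands between the two methylene carbons C4 and C6.

Which bonds have to change? Compare the reactant with the two products, `[NH+:9](=[CH2:4])[CH2-:6]` and `C[C:5]1(C)N[C@H:1]1O`. C5-C6 breaks and C1-C4 breaks, so the three atoms C4, N9 and C6 leave as one fragment, drawn with a positive nitrogen and a negative carbon. C5-C1 forms, so C5, C1 and the nitrogen between them make a ring of three atoms that keeps the hydroxyl group and both methyl groups. The reacting atoms C5, C1, C4, N9 and C6 make up a ring of five atoms at the saddle point.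

What would you expect from the drawings alone? A forecaster who saw only the structures reasoned that everything on the product side is costly. It thought of a charged fragment in the gas phase, of a small ring built on a fully substituted carbon, and of two single bonds given up for one. The forecaster expected a very high barrier on those grounds. It reasoned that the two methyl groups would help positive character at C5 when C5-C6 parts, and that this help could not offset the cost. The forecaster pictured C5-C6 as stretched a good deal at the transition state and expected C5-C1 to be only partly made there. It reasoned that closing the small ring would be the more reluctant of the two changes, so C5-C6 should be further along than C5-C1.

Now to the geometry. How long are the three bonds? The calculation gives the saddle point lengths of 2.02 Å for C5-C1 and 2.64 Å for C5-C6 and 2.42 Å for C1-C4 at the transition state. On the forming bond: the forecast of 1.80 Å for C5-C1 came out 0.22 Å too short. On the breaking bond next to the methyl groups: the forecast of 2.30 Å for C5-C6 came out 0.34 Å too short.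

How far has each bond come? A word on the measure: the charges are IAO charges and the bond orders are of Wiberg's kind, in the IAO basis, at B3LYP-D3(BJ)/def2-SVP on the data set's geometries. By that measure C5-C1 has made 52% of its change in bond order at the transition state, and C5-C6 has made 73% of its change in bond order. For the second breaking bond, C1-C4 has made 69% of its change in bond order. On the two bonds at C5: the blind forecast that C5-C6 would be further along than C5-C1 at the transition state holds: at the transition state, C5-C6 is further along than C5-C1. What about the fragment that leaves? The calculation gives a bond order of 1.33 for C6-N9 at the transition state and a bond order of 1.30 for C4-N9. Its two carbons show a charge of -0.30 e on C6 and a charge of -0.30 e on C4. As for where the transition state stands between the two sides, the saddle point is late.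

Only now the energies, and you need the convention: barriers are counted from the reactant as the data set optimised it on its own; unless something else is named they are given in electronic energy, in the gas phase, at B3LYP-D3/TZVP. The energies are the RGD1 data set's own, at B3LYP-D3/TZVP; the set assigned the saddle point to this reaction with a trained classifier and reports no path followed from it at a DFT level; bond orders and charges are ours, at B3LYP-D3(BJ)/def2-SVP on the data set's geometries. How high is the climb? The calculation gives a barrier in electronic energy at B3LYP-D3/TZVP in the gas phase (above the reactant as the data set optimised it on its own) that comes to 118.6 kcal/mol. On that height: the blind forecast of 66.0 kcal/mol for the barrier in electronic energy at B3LYP-D3/TZVP in the gas phase (above the reactant as the data set optimised it on its own) came out 52.6 kcal/mol too low. How do the two sides compare? The calculation gives a 73.3 kcal/mol reaction energy in electronic energy at B3LYP-D3/TZVP in the gas phase (between the molecules of the two sides, each as the data set optimised it on its own). For the way back, the two products face a 45.3 kcal/mol reverse barrier in electronic energy at B3LYP-D3/TZVP in the gas phase (above the separate products, each as the data set optimised it on its own).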